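`C[C:1](C)=[S+:4][O-:3].C[C:7]#[C:6]c1ccccn1`

Two bonds have to be made, C1-C7 and O3-C6, in `C[C:1](C)=[S+:4][O-:3].C[C:7]#[C:6]c1ccccn1>>C[C:1]1(C)[S:4][O:3][C:6](c2ccccn2)=[C:7]1C`. Nothing has to be broken outright as drawn: C1-S4 drops to a single bond, and C7-C6 goes from a triple bond to a double bond.

What does each atom bring to this? In the sulfur-containing partner, C1 carries two methyl groups and is doubly bonded to S4. S4 bears the positive formal charge, and O3, attached to S4, bears the negative one. In the alkyne, C6 is triply bonded to C7; C7 carries a methyl group, and C6 carries a pyridine ring through the ring carbon next to the nitrogen. Reading across the arrow, C1 is bonded to C7 and O3 to C6, with S4 still between C1 and O3. The new ring therefore holds C1, S4, O3, C6 and C7, five atoms in all. The pyridine ring stays on C6, the methyl group on C7, and both methyl groups on C1.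

As drawn, from left to right, this step is a 1,3-dipolar cycloaddition of a sulfine (a thiocarbonyl oxide) to an alkyne.

A drawing with both new bonds in place leaves three things open, and each needs an answer from the calculation. How high is the barrier? Where on the path does the transition state lie? Do C1-C7 and O3-C6 change together or one after the other?

Any answer needs its terms. Here, energies are given in electronic energy at B3LYP-D3(BJ)/def2-SVP in the gas phase, unless something else is named, and a barrier is counted from the complex of the two partners. For the bonds, bond orders are Wiberg bond orders in the IAO basis and charges are IAO charges.

Now to the atoms themselves. Near the start of the stretch in which the bonds change, what separates C1 from C7 and O3 from C6, and what is the energy there? 2% into the stretch of the path in which the bonds change, the electronic energy at B3LYP-D3(BJ)/def2-SVP in the gas phase stands at 16.5 kcal/mol above the complex of the two partners; C1-C7 is 2.74 Å long (bond order 0.05), O3-C6 is 2.54 Å long (0.06).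

The next thing to locate is the top of the climb. Where in that stretch does it stand? The transition state comes at 39% of the stretch of the path in which the bonds change. And what kind of transition state is that? Judged by how far the bond changes have come, the transition state is early.

Its height needs a figure of its own. The calculation finds a barrier in electronic energy above the complex of the two partners at B3LYP-D3(BJ)/def2-SVP in the gas phase that comes to 24.8 kcal/mol. The same transition state has a barrier in electronic energy above the complex of the two partners at ωB97M-V/def2-TZVP//B3LYP-D3(BJ)/def2-SVP in the gas phase that comes to 31.8 kcal/mol.

The height leaves the third question standing. Do the two new bonds change together, or one after the other? A single mark for each bond is what has to be known. C1-C7 reaches half of its change at 51% of the stretch of the path in which the bonds change, and O3-C6 reaches half of its change at 57% of that stretch. How many stages does the path have, then? The path has a single stage.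

One more look at the same two pairs of atoms remains. What stands between them at a point beyond the transition state, and what is the energy there? 76% into the stretch of the path in which the bonds change, the electronic energy at B3LYP-D3(BJ)/def2-SVP in the gas phase stands at 0.0 kcal/mol above the complex of the two partners; C1-C7 is 1.83 Å long (bond order 0.82), O3-C6 is 1.77 Å long (0.76). The point at 76% of that stretch is not the path's end: its energy stands 48.6 kcal/mol above the minimum at the product end of the path. The step has a reaction energy in electronic energy between the minima at the two ends of the path at B3LYP-D3(BJ)/def2-SVP in the gas phase that comes to -48.6 kcal/mol. The def2-SVP basis is too small for the bonds of oxidised sulfur. B3LYP-D3(BJ)/def2-SVP puts this step's reaction energy too low: on the same geometries ωB97M-V/def2-TZVP gives -40.6 kcal/mol.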